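Let us start with what the forecaster could see, and what not. It saw the two drawn molecules, the bonds that change, and the question asked. It saw no energy, no length and no bond order from the calculation. You are in the same position for the next minute, so look at the structures with me.

Here they are: partner A is `[CH2:7]=[N+:3]([O-:2])CC`, which bears O2, N3 and C7, and partner B is `[CH2:1]=[CH:8]CC#N`, which bears C1 and C8. In partner A the oxygen O2 carries a formal negative charge, the nitrogen N3 a formal positive one, and C7 is a methylene end joined to N3 by a double bond. In partner B the double bond C8-C1 ends the chain, and a methylene group separates it from the cyano group. What has to happen? C7-C8 forms and O2-C1 forms, so a ring closes. The product is `CC[N:3]1[CH2:7][C@@H:8](CC#N)[CH2:1][O:2]1`, a ring of five atoms as drawn, with the cyanomethyl group on C8.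

Now the reasoning from the structures alone. The forecaster thought that the cyano group, insulated by a methylene, would do little to the alkene. It reasoned that the alkene should therefore behave like an ordinary terminal one. From the usual range for such additions, counted from a complex of the partners, the forecaster concluded that the barrier should lie in the middle of that range. The forecaster argued that two sigma bonds gained for two pi bonds lost should release a good deal of energy. It reasoned that the transition state should therefore be early, and that both new bonds should still be long there. The oxygen-carbon contact was expected to be the shorter of the two.

Where do the two contacts stand at the saddle point? Take the carbon-carbon one to begin with: the optimised structure has a C7-C8 distance of 2.14 Å at the transition state. The forecast of 2.25 Å for C7-C8 was 0.11 Å too long, which counts as a hit. And the contact from oxygen? There you find an O2-C1 distance of 2.08 Å. On this distance, the forecast of 2.15 Å for O2-C1 was 0.07 Å too long, which counts as a hit.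

How high is the climb? You need a convention for any energy, and here it is: the level is ωB97M-V/def2-TZVP//B3LYP-D3(BJ)/def2-SVP in the gas phase and the energies are given in electronic energy, unless something else is named; a barrier is counted from the complex of the two partners. With that settled, the calculation gives a barrier of 17.6 kcal/mol in electronic energy above the complex of the two partners at ωB97M-V/def2-TZVP//B3LYP-D3(BJ)/def2-SVP in the gas phase. The blind forecast of 17.0 kcal/mol for the barrier in electronic energy above the complex of the two partners at ωB97M-V/def2-TZVP//B3LYP-D3(BJ)/def2-SVP in the gas phase was 0.6 kcal/mol too low, which counts as a hit. On the far side of the saddle point lies the ring, with a -27.2 kcal/mol reaction energy in electronic energy between the minima at the two ends of the path at ωB97M-V/def2-TZVP//B3LYP-D3(BJ)/def2-SVP in the gas phase.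

How far along are the bonds at the top? One word on the measure: the bond orders are of Wiberg's kind, in the IAO basis and the charges are IAO charges, at B3LYP-D3(BJ)/def2-SVP. By that measure C7-C8 stands at 42% of its change in bond order at the transition state, and O2-C1 stands at 39% of its change in bond order. The old double bonds can be read the same way, with C7-N3 with a bond order of 1.36 and C8-C1 with a bond order of 1.49. As for the position of the saddle point along the path, the blind forecast that the transition state would be early does not hold: this is a central transition state.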